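Where between reactant and product does the transition state of this step lie? I start from the drawing: `CC(=O)/[CH:6]=[S+:1]/[O-:2].COC(=O)[C:9]#[C:4]C(F)(F)F>>COC(=O)[C:9]1=[C:4](C(F)(F)F)[C@@H:6](C(C)=O)[S:1][O:2]1`. As drawn, from left to right, this step is a 1,3-dipolar cycloaddition of a sulfine (a thiocarbonyl oxide) to an alkyne. This sulfine has two forms, and this step starts from the one with the larger group on carbon across from the oxygen; its barrier and reaction energy count from that form alone. Partner A is `CC(=O)/[CH:6]=[S+:1]/[O-:2]`, which bears S1, O2 and C6, and partner B is `COC(=O)[C:9]#[C:4]C(F)(F)F`, which bears C4 and C9.

I read the structures atom by atom. C6 carries the acetyl group and is double-bonded to S1. S1 carries O2. C4 carries the trifluoromethyl group, and C9 carries the ester group. Two bonds form: C6-C4 and O2-C9. No bond is drawn as breaking. C6-S1 drops to a single bond. C4-C9 is triple in partner B and double in the product. The product ring has five atoms: S1, O2, C9, C4 and C6.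

Now the geometry. How long are the two forming bonds at the transition state? The optimised structure has lengths of 2.19 Å for C6-C4 and 2.15 Å for O2-C9 at the transition state. The finished ring has C6-C4 measuring 1.52 Å at the product end of the path and O2-C9 measuring 1.34 Å.

How far has each bond come? I need a yardstick for that. By bond order is meant the Wiberg bond order in the IAO basis, by charge the IAO charge, at B3LYP-D3(BJ)/def2-SVP. The calculation gives a bond order of 0.36 for C6-C4 at the transition state and a bond order of 0.29 for O2-C9. On the bonds already drawn, I read a bond order of 1.32 for C6-S1 and a bond order of 2.37 for C4-C9. C6-C4 has covered 35% of the way to its product bond order. O2-C9 has covered 25% of the way to its product bond order. The two forming bonds have made 30% of their change in bond order on average. That settles my opening question: the transition state is early. I also note that along the path the bonds change in one stage.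

Which partner gives electrons? Partner A has given up 0.05 e of charge at the transition state, and partner B has taken up 0.05 e of charge at the transition state.

Next, what does it cost to bend each partner into shape? I fix the convention for energies here. Unless the sentence names something else, read every energy as free energy (low modes after Grimme, 1 M) at ωB97M-V/def2-TZVP on geometries from B3LYP-D3(BJ)/def2-SVP in the gas phase and every barrier as measured from the separated molecules. The electronic distortion energy of partner A at B3LYP-D3(BJ)/def2-SVP in the gas phase, 11.3 kcal/mol, and that of partner B, 11.8 kcal/mol, are about the same. Against that stands an electronic interaction energy of -17.1 kcal/mol between the two distorted partners at the transition state at B3LYP-D3(BJ)/def2-SVP in the gas phase.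

How high is the climb? The calculation gives a barrier of 30.6 kcal/mol in free energy (low modes after Grimme, 1 M) above the separated molecules at ωB97M-V/def2-TZVP//B3LYP-D3(BJ)/def2-SVP in the gas phase.

And where does the step end? It closes with a reaction energy that comes to -41.1 kcal/mol in free energy (low modes after Grimme, 1 M) between the separate, relaxed molecules of the two sides at ωB97M-V/def2-TZVP//B3LYP-D3(BJ)/def2-SVP in the gas phase.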